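The forecaster could see the two drawn reactants, the drawn product and the bonds that change; it could see no energy, no length and no bond order from the calculation. The reaction is `C[C:5](=[CH2:4])[CH:1]=[O:9].C1[CH:7]=[CH:8]1>>C[C:5]1=[CH:1][O:9][C@@H:8]2C[C@@H:7]2[CH2:4]1`. Partner A is `[CH2:4]=[C:5](C)[CH:1]=[O:9]`, which bears C1, C4, C5 and O9, and partner B is `[CH:8]1=[CH:7]C1`, which bears C7 and C8. As drawn, the four atoms C4, C5, C1 and O9 form a chain in which a carbon-carbon double bond is joined to an aldehyde group, and C5 carries a methyl group. C7 and C8 share the double bond of a three-membered ring. In the product C4-C7 is a new bond and O9-C8 is a new bond. They complete a six-membered ring that contains oxygen and shares the C7-C8 edge with the three-membered ring. Inside that ring C4-C5 drops to a single bond, C5-C1 rises to a double bond, C1-O9 drops to a single bond and C7-C8 drops to a single bond. The reacting atoms form a ring of six atoms at the saddle point, and the arrangement is endo.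

From these structures the forecaster reasoned toward four quantities. The forecaster pictured C4 as the electrophilic end of the four-atom chain, since it is conjugated with the carbonyl group. It reasoned that a carbon of the small ring would add to C4 and that the oxygen would close its bond afterwards. The carbon-carbon contact was therefore expected to be the tighter of the two at the saddle point, and the carbon-oxygen contact was expected to be clearly the longer one. The forecaster thought that the small ring would make its double bond very reactive. It argued that trading two pi bonds for two sigma bonds should release much energy. The barrier should then be below that of an ordinary alkene with the same chain, in the forecaster's view. The forecaster concluded that the saddle point would come early on the path, with both contacts expected to stand well above their final lengths.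

The geometry comes first. The optimised saddle point has a single imaginary frequency of 389i cm-1 and shows C4-C7 measuring 2.14 Å at the transition state. The forecast of 2.08 Å for C4-C7 is 0.06 Å shorter than the calculated value and counts as a hit. The second contact appears in the same structure as O9-C8 measuring 2.29 Å. For the carbon-oxygen distance, the forecast of 2.50 Å for O9-C8 is 0.21 Å longer than the calculated value. The end of the path supplies the reference lengths, with C4-C7 measuring 1.52 Å at the product end of the path and O9-C8 measuring 1.40 Å.

The next question is how far each bond has come. In what comes next, by bond order is meant the Wiberg bond order in the IAO basis, by charge the IAO charge, at B3LYP-D3(BJ)/def2-SVP. Within the forming ring, C4-C7 stands at 36% of its change in bond order at the transition state, and O9-C8 stands at 21% of its change in bond order. Across the pair, the two forming bonds have made 28% of their change in bond order on average. On the position of the saddle point, the blind forecast that the transition state would be early holds: this is an early transition state.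

The height of the barrier remains. As a convention, energies are given in enthalpy at ωB97M-V/def2-TZVP//B3LYP-D3(BJ)/def2-SVP in the gas phase, unless something else is named, and a barrier is counted from the separated molecules. The overall change is a reaction energy in enthalpy between the separate, relaxed molecules of the two sides at ωB97M-V/def2-TZVP//B3LYP-D3(BJ)/def2-SVP in the gas phase that comes to -48.9 kcal/mol. The computed climb to the saddle point is a 15.2 kcal/mol barrier in enthalpy above the separated molecules at ωB97M-V/def2-TZVP//B3LYP-D3(BJ)/def2-SVP in the gas phase. The blind forecast of 16.0 kcal/mol for the barrier in enthalpy above the separated molecules at ωB97M-V/def2-TZVP//B3LYP-D3(BJ)/def2-SVP in the gas phase lies 0.8 kcal/mol over the calculated value and counts as a hit.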